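`COC(OC)[C:1]1=[C:9](F)[C:5](=[O:10])[C:7](=[O:6])[O:2]1>>COC(OC)[C:1]([C:9](F)=[C:5]=[O:10])=[O:2].[C-:7]#[O+:6]`

`Fc1ccc([C:1]2=[C:9](F)[C:5](=[O:10])[C:7](=[O:6])[O:2]2)cc1>>[O+:6]#[C-:7].Fc1ccc([C:1](=[O:2])[C:9](F)=[C:5]=[O:10])cc1`

One class holds both reactions shown: taken from left to right as drawn, either one is a loss of carbon monoxide from a furan-2,3-dione to an alpha-oxoketene.

The same five-membered ring stands on the left-hand side of both reactions. Its atoms are C1, which bears the varied group; C9, which bears a fluorine and is double-bonded to C1; C5, a ketone carbon with O10; C7, a carbonyl carbon with O6; and the ring oxygen O2, which is joined to both C7 and C1. The right-hand side of each reaction holds two molecules: carbon monoxide, made up of C7 and O6, and an open-chain alpha-oxoketene, in which C1 is a ketone carbon with O2 and is joined to the ketene unit of C9, C5 and O10. Two bonds of the left-hand side are gone on the right: O2-C7 and C7-C5. No pair of atoms is joined on the right that was apart on the left. Between atoms that stay joined, O2-C1 and C5-C9 are single on the left and double on the right, C9-C1 is double on the left and single on the right, and C7-O6 is double on the left and triple on the right. The one group that changes sits on C1, on both sides. In the dimethoxymethyl member it is a carbon bearing two methoxy groups and a hydrogen; in the 4-fluorophenyl member it is a benzene ring with a fluorine para to C1. Either way it stands directly on an atom whose bonds change. O2-C7 lies one atom away from C1, and C7-C5 lies further off.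

The same structures, those optimised at B3LYP-D3(BJ)/def2-SVP, are used at both levels; a difference of 1.0 kcal/mol or less is too close to call; above that, the lower reaction energy is the more negative or less positive one; right-hand side less left-hand side, taken between the separate, relaxed molecules of the two sides: that is either member's reaction energy; only the level changes; the reaction energies stay electronic and in the gas phase.

Taken at M06-2X/def2-TZVP, the reaction energy is 18.3 kcal/mol in the dimethoxymethyl member's case and 24.8 kcal/mol in the 4-fluorophenyl member's: the dimethoxymethyl member is lower in reaction energy by 6.5 kcal/mol.

The reaction energies at ωB97M-V/def2-TZVP are 17.6 kcal/mol (the dimethoxymethyl member) and 23.2 kcal/mol (the 4-fluorophenyl member): a difference of 5.6 kcal/mol, and the dimethoxymethyl member lies lower.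

The 4-fluorophenyl member's reaction energy less the dimethoxymethyl member's equals the energy of an exchange on paper, in which the 4-fluorophenyl member's reaction runs forwards and the dimethoxymethyl member's backwards.

As the level changes, the dimethoxymethyl member's reaction energy shifts by -0.7 kcal/mol, the 4-fluorophenyl member's by -1.6 kcal/mol: the difference goes from +6.5 kcal/mol to +5.6 kcal/mol, a change of 0.9 kcal/mol.

The count for this class covers 391 pairs built from 284 reactions: a pair's difference changes by a median of 0.2 kcal/mol, against 0.7 kcal/mol for a reaction energy alone, both as sizes; in eight pairs out of ten the change is 0.8 kcal/mol or less; a lower member is named at M06-2X/def2-TZVP in 229 pairs; at ωB97M-V/def2-TZVP that member stays lower in 212, gives way in none, and the call is too close in 17; this pair is one of the pairs counted for the class.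

For a pair of the class that was not counted, the difference at ωB97M-V/def2-TZVP can be put equal to the one at M06-2X/def2-TZVP, a rule that is off by 0.8 kcal/mol or less eight times out of ten; in 212 of the 229 ranked pairs the lower member stays the same; a difference changes by 0.2 kcal/mol in the median, a reaction energy on its own shifts by 0.7 kcal/mol: at least twice as much; the counts compare one setting with the other and give no verdict on either level.

This pair's own difference changes by 0.9 kcal/mol between the two settings, outside the rule's 0.8 kcal/mol; the dimethoxymethyl member stays the lower member, at M06-2X/def2-TZVP and at ωB97M-V/def2-TZVP.

How often such an estimate holds was counted on some computed cases of the class; for further cases it may hold less often.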